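How far, and which way, is the barrier of the step `C[CH:4]([CH3:9])[CH2:5][NH:7]N>>C[CH:4]=[CH2:5].N[NH:7][CH3:9]` corrected between two kinds of energy, and what margin belongs on a further step of its class?

The ring in which the bonds change has four atoms at the saddle point: C4, C5, N7 and C9. Sorted by what happens to the bonds, this step stands with steps that start from one molecule, from two public data sets, recomputed at one level, in which likewise a carbon-nitrogen bond forms, a carbon-carbon bond breaks, a carbon-nitrogen bond breaks and a carbon-carbon single bond becomes a double bond. In the steps of one class the same bonds change and the same ones share an atom; the members have at most 10 non-hydrogen atoms.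

The reactant, `C[CH:4]([CH3:9])[CH2:5][NH:7]N`, is isobutylhydrazine. C4 is its branching carbon: it bears one hydrogen, the methyl carbon C9, a second, unlabelled methyl group and the methylene carbon C5. C5 bears two hydrogens and is joined to N7. N7 bears one hydrogen and the terminal amino group. C9 bears three hydrogens and is bonded to C4 alone. In this step C4-C9 breaks, C5-N7 breaks, C9-N7 forms and C4-C5 rises to a double bond. One molecule gives two: propene, `[CH2:5]=[CH:4]C`, whose new double bond joins C4, now bearing the unlabelled methyl group and one hydrogen, to C5, now a methylene end; and methylhydrazine, `[CH3:9][NH:7]N`, in which N7 now bears C9, one hydrogen and the amino group.

B3LYP-D3(BJ)/def2-SVP for energies, geometries and harmonic frequencies alike, an ideal gas at 298.15 K and 1 atm; in this class one molecule passes through the saddle point, and barriers count from the minimum at the reactant end of the path. A Gibbs free energy of activation adds to the electronic barrier the changes in zero-point energy, thermal enthalpy and, times minus the temperature, entropy. This step's barrier: 98.5 kcal/mol in electronic energy, 94.9 kcal/mol in free energy; the correction is -3.6 kcal/mol. -1.9 kcal/mol is the median correction over 387 of the class's steps, and -3.4 kcal/mol to -0.8 kcal/mol holds four in five of them; the step told here lies under that range. A margin of 1.5 kcal/mol around the electronic barrier less 1.9 kcal/mol took in at least four in five of these steps: keep it for a further step. Applied here the rule yields 96.6 kcal/mol, the calculation 94.9 kcal/mol; that leaves 1.7 kcal/mol, which is outside the margin.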